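The question: how does the step `CN(C)[C:2](=[S:1])[O:7][CH2:5]/[CH:9]=[CH:4]/Br>>CN(C)[C:2]([S:1][C@H:4](Br)[CH:9]=[CH2:5])=[O:7]` run, bond by bond and in energy?

S1-C4 has to form and O7-C5 has to break. The drawing demands changes in the neighbouring bonds too: C2-O7 rises to a double bond and S1-C2 drops to a single bond, while C5-C9 rises to a double bond and C9-C4 drops to a single bond.

As drawn, from left to right, this step is a [3,3] rearrangement of an O-allylic thiono compound to the S-allylic thiolo compound, drawn as one step.

C2 carries the dimethylamino group, C4 carries the bromine, and C5 is a methylene group bonded to O7. S1, C2, O7, C5, C9 and C4 are the reacting atoms; at the transition state they form a ring of six atoms, in the chair shape.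

How long are the two key bonds at that point? The optimised saddle point has lengths of 2.57 Å for S1-C4 and 1.92 Å for O7-C5 at the transition state. The two ends of the path supply the reference values, O7-C5 at 1.44 Å at the reactant end of the path and S1-C4 at 1.83 Å at the product end of the path.

By bond order is meant the Wiberg bond order in the IAO basis, by charge the IAO charge, at B3LYP-D3(BJ)/def2-SVP. How far has each bond come in these terms? In the calculation, S1-C4 has covered 32% of the way to its product bond order at the transition state, and O7-C5 has covered 55% of the way to its product bond order. Which of the two stands further along? At the transition state, O7-C5 is further along than S1-C4. Where between reactant and product does the saddle point lie? On average the two forming and breaking bonds stand at 43% of their change in bond order at the transition state, and the transition state is central. How do the bonds change along the path? Along the path the bonds change in one stage.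

Which of the two heteroatoms gives up electrons as the ring reorganises? The sulfur atom carries -0.31 e on S1 at the reactant end of the path and -0.23 e on S1 at the transition state. The oxygen atom carries -0.33 e on O7 at the reactant end of the path and -0.44 e on O7 at the transition state.

How high is the climb, and where does the step end? The level is B3LYP-D3(BJ)/def2-TZVP//B3LYP-D3(BJ)/def2-SVP in the gas phase, the energies are given in electronic energy and a barrier is counted from the reactant at its lowest located minimum, unless something else is named. The calculation puts the step at a barrier of 27.7 kcal/mol at B3LYP-D3(BJ)/def2-TZVP//B3LYP-D3(BJ)/def2-SVP in the gas phase, in electronic energy, above the reactant at its lowest located minimum. Its end point comes with a -12.2 kcal/mol reaction energy at B3LYP-D3(BJ)/def2-TZVP//B3LYP-D3(BJ)/def2-SVP in the gas phase, in electronic energy, between the reactant and the product, each at its lowest located minimum. B3LYP-D3(BJ)/def2-TZVP puts this step's barrier too low: on the same geometries ωB97M-V/def2-TZVP gives 35.4 kcal/mol.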